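`[CH2:4]=[N+:2]=[N-:9].CS(=O)(=O)[C:1](C)=[CH2:5]`

The question is what the exchange of a methylsulfonyl group for a nitro group on C1 does to the addition of `[CH2:4]=[N+:2]=[N-:9]` across a substituted double bond.

In `[CH2:5]=[C:1](C)S(C)(=O)=O` and in `[CH2:5]=[C:1](C)[N+](=O)[O-]` the double bond joins C1 to the methylene end C5. C1 carries a methyl group and the varied group, and C5 carries only hydrogens. In the methylsulfonyl member a sulfur atom is bonded to C1, with two oxygens and a methyl group on it; in the nitro member a nitrogen atom with two oxygens is bonded to C1. In `[CH2:4]=[N+:2]=[N-:9]` the chain runs from the methylene carbon C4 through the central nitrogen N2 to the terminal nitrogen N9. Two bonds form: C4-C5 and N9-C1. The varied group therefore sits on an atom that gains a bond, and C5 lies next to that atom. Each member closes to a five-membered ring, `C[C@]1(S(C)(=O)=O)CCN=N1` and `C[C@]1([N+](=O)[O-])CCN=N1` respectively.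

The forecaster reasoned that density would flow from the dipole into the alkene. It judged the nitro group to be the stronger acceptor of the two. It expected the nitro group to spread charge from C1 onto its two oxygens, whereas the forecaster thought the tetrahedral sulfur would offer no comparable route. It reasoned that the flat nitro group would leave N9 a freer approach to C1 than the sulfur with its methyl group and two oxygens. The forecaster concluded that the nitro member would have the lower barrier and that the gap would be moderate.

Barriers are counted from the separated molecules; unless something else is named they are given in electronic energy, in the gas phase, at ωB97M-V/def2-TZVP//B3LYP-D3(BJ)/def2-SVP. The blind forecast that the nitro member would have the lower barrier holds: the barrier in electronic energy above the separated molecules at ωB97M-V/def2-TZVP//B3LYP-D3(BJ)/def2-SVP in the gas phase for the nitro member, 9.4 kcal/mol, is lower than that for the methylsulfonyl member, 11.8 kcal/mol. As to the size of the gap, the blind forecast of 3.0 kcal/mol for the gap by which the nitro member would lie below the other, both barriers taken in electronic energy above the separated molecules at ωB97M-V/def2-TZVP//B3LYP-D3(BJ)/def2-SVP in the gas phase, came out 0.6 kcal/mol too large, which counts as a hit. In the calculation, the barrier in electronic energy above the separated molecules at ωB97M-V/def2-TZVP//B3LYP-D3(BJ)/def2-SVP in the gas phase of the methylsulfonyl member lies 2.4 kcal/mol above that of the nitro member.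

Next come the transition states. Bond orders are Wiberg bond orders in the IAO basis and charges are IAO charges, at B3LYP-D3(BJ)/def2-SVP. The varied group stands on C1. The bond to ask about next is N9-C1, which ends on that carbon. N9-C1 at the transition state of the methylsulfonyl member, 2.42 Å, is shorter than that bond at the transition state of the nitro member, 2.48 Å. The other new bond, C4-C5, ends on the methylene carbon C5, one atom away from the varied group. C4-C5 at the transition state of the methylsulfonyl member, 2.20 Å, is longer than that bond at the transition state of the nitro member, 2.15 Å. At the transition state of the nitro member, N9-C1 is less advanced than C4-C5. The transition state is early in both members.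

At the end of the step, the reaction energy in electronic energy between the separate, relaxed molecules of the two sides at ωB97M-V/def2-TZVP//B3LYP-D3(BJ)/def2-SVP in the gas phase for the methylsulfonyl member, -41.9 kcal/mol, is lower than that for the nitro member, -39.2 kcal/mol. For comparison, the barrier in electronic energy above the separated molecules at B3LYP-D3(BJ)/def2-SVP in the gas phase for the methylsulfonyl member, 7.6 kcal/mol, is higher than that for the nitro member, 5.6 kcal/mol.

Now the charges on the reacting atoms. On the alkene side, the atom carrying the varied group is C1, and the charge on C1 at the transition state of the nitro member, 0.00 e, is more positive than that at the transition state of the methylsulfonyl member, -0.25 e. The two members are about the same in the charge on C4 and the charge on C5, all at the transition state. On the dipole side, the charge on N9 at the transition state of the methylsulfonyl member, -0.11 e, is more negative than that at the transition state of the nitro member, -0.06 e.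

Does the charge on N9 go along with the barrier here?

In this pair the lower barrier in electronic energy above the separated molecules at ωB97M-V/def2-TZVP//B3LYP-D3(BJ)/def2-SVP in the gas phase goes with the less negative charge on N9 at the transition state.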